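`Fc1ccc([C:1](=[O:4])[CH2:7][B:8]2OCCCO2)cc1`

C7 is a methylene carbon bonded to B8 and to the carbonyl carbon C1. C1 also bears O4 and a para-fluorophenyl ring. A six-membered ring of boron, two oxygens and three carbons completes the boryl group. The step as drawn is `Fc1ccc([C:1](=[O:4])[CH2:7][B:8]2OCCCO2)cc1>>Fc1ccc([C:1]([O:4][B:8]2OCCCO2)=[CH2:7])cc1`. B8-O4 forms and B8-C7 breaks, while C7-C1 rises to a double bond and C1-O4 drops to a single bond.

As drawn, from left to right, this step is a 1,3-shift of boron from carbon to oxygen in an alpha-boryl ketone.

From the structures one would expect the two ring oxygens to feed the empty boron orbital and leave boron a moderate acceptor. The forecaster reasoned that this should raise the barrier, because O4 would have to engage a less hungry centre. The forecaster expected the para-fluorophenyl group to help the transition structure by spreading the developing charge separation. It thought that building the pi component of C7-C1 during the boron transfer would also cost energy. For the overall balance, the forecaster judged that trading a boron-carbon bond for a boron-oxygen bond should pay strongly, and that replacing the carbonyl pi bond with an alkene pi bond should cost a smaller amount. Conjugation of the new alkene with the aryl ring and the oxygen should add a little stability.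

Unless something else is named, barriers are counted from the reactant at its lowest located minimum and given in electronic energy, in the gas phase, at ωB97M-V/def2-TZVP//B3LYP-D3(BJ)/def2-SVP. The calculation gives a 25.4 kcal/mol barrier above the reactant at its lowest located minimum, in electronic energy at ωB97M-V/def2-TZVP//B3LYP-D3(BJ)/def2-SVP in the gas phase. The blind forecast of 22.0 kcal/mol for the barrier in electronic energy above the reactant at its lowest located minimum at ωB97M-V/def2-TZVP//B3LYP-D3(BJ)/def2-SVP in the gas phase proved 3.4 kcal/mol too low.

Zero-point energy comes next, with a 23.7 kcal/mol barrier above the reactant at its lowest located minimum, in electronic energy with zero-point energy at ωB97M-V/def2-TZVP//B3LYP-D3(BJ)/def2-SVP in the gas phase. The enthalpy entry is a 23.3 kcal/mol barrier above the reactant at its lowest located minimum, in enthalpy at ωB97M-V/def2-TZVP//B3LYP-D3(BJ)/def2-SVP in the gas phase. Free energy then brings a 24.8 kcal/mol barrier above the reactant at its lowest located minimum, in free energy (harmonic, 1 atm) at ωB97M-V/def2-TZVP//B3LYP-D3(BJ)/def2-SVP in the gas phase. The treatment of the low modes yields a 24.4 kcal/mol barrier above the reactant at its lowest located minimum, in free energy (low modes after Grimme, 1 atm) at ωB97M-V/def2-TZVP//B3LYP-D3(BJ)/def2-SVP in the gas phase. For a dissolved species, the standard state is the reference concentration at which its free energy is counted. With concentration as the reference, the harmonic treatment has a 24.8 kcal/mol barrier above the reactant at its lowest located minimum, in free energy (harmonic, 1 M) at ωB97M-V/def2-TZVP//B3LYP-D3(BJ)/def2-SVP in the gas phase. The low-mode treatment has a 24.4 kcal/mol barrier above the reactant at its lowest located minimum, in free energy (low modes after Grimme, 1 M) at ωB97M-V/def2-TZVP//B3LYP-D3(BJ)/def2-SVP in the gas phase.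

The climb to the same saddle point can also be counted along the path itself, which yields a 24.4 kcal/mol barrier above the minimum at the reactant end of the path, in electronic energy at ωB97M-V/def2-TZVP//B3LYP-D3(BJ)/def2-SVP in the gas phase.

The path ends in `C=C(OB1OCCCO1)c1ccc(F)cc1`, where boron is bonded to the oxygen and the two carbons share a double bond. The step has a reaction energy of -8.6 kcal/mol between the reactant and the product, each at its lowest located minimum, in electronic energy at ωB97M-V/def2-TZVP//B3LYP-D3(BJ)/def2-SVP in the gas phase. The blind forecast of -13.0 kcal/mol for the reaction energy in electronic energy between the reactant and the product, each at its lowest located minimum at ωB97M-V/def2-TZVP//B3LYP-D3(BJ)/def2-SVP in the gas phase proved 4.4 kcal/mol too low. The path has a reaction energy of -8.2 kcal/mol between the minima at the two ends of the path, in electronic energy at ωB97M-V/def2-TZVP//B3LYP-D3(BJ)/def2-SVP in the gas phase. Beside it stands a reaction energy of -9.5 kcal/mol between the minima at the two ends of the path, in electronic energy at B3LYP-D3(BJ)/def2-SVP in the gas phase.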